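The reaction `[CH:9]#[N+:1][NH-:8].CC(C)C[CH:5]=[CH2:6]>>CC(C)C[C@H:5]1[NH:8][N:1]=[CH:9][CH2:6]1` asks for two new bonds, C9-C6 and N8-C5. No bond breaks outright. C6-C5 drops to a single bond, and C9-N1 drops to a double bond. N1-N8 is drawn as a single bond on both sides.

What does each partner bring? The nitrile imine `[CH:9]#[N+:1][NH-:8]` brings a chain of three atoms: C9 at one end with one hydrogen, N1 in the middle with a formal positive charge, and N8 at the other end with one hydrogen and a formal negative charge. The alkene `CC(C)C[CH:5]=[CH2:6]` brings two atoms. C6 is its methylene end, and C5 carries one hydrogen and the isobutyl group.

Which end joins which? The labels settle this. C9 bonds to the methylene carbon C6, and N8 bonds to C5, the carbon that bears the isobutyl group. The substituted carbon of the alkene therefore ends up attached to nitrogen, and the methylene carbon ends up attached to carbon.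

What stands at the end of the step? Going round the product `CC(C)C[C@H:5]1[NH:8][N:1]=[CH:9][CH2:6]1` from C5, one meets N8, N1, C9 and C6 and then returns to C5: a ring of five atoms. The double bond of this ring lies between N1 and C9, N8 keeps its hydrogen, and neither nitrogen carries a formal charge as drawn. C6 is now a ring methylene group. The isobutyl group stays outside the ring on C5, which carries four different groups and is drawn with a defined configuration.

What lies between the two ends? At the saddle point the reacting atoms C9, N1, N8, C5 and C6 form a ring of five atoms, and C9-C6 and N8-C5 are its two forming links.

Each number in a solvent rests on single points at the gas-phase geometries, in electronic energy at B3LYP-D3(BJ)/def2-SVP, and is set against the gas phase; the barrier is counted from the complex of the two partners; up to 0.5 kcal/mol counts as about the same. The calculation gives this addition a barrier of 10.2 kcal/mol in the gas phase.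

In acetonitrile the conductor-like model raises the barrier by 0.9 kcal/mol and SMD raises it by 0.2 kcal/mol: the second counts as about the same as in the gas phase. In toluene the conductor-like model raises the barrier by 0.5 kcal/mol and SMD lowers it by 0.1 kcal/mol: both count as about the same as in the gas phase. Between the two solvents in the conductor-like model the barrier differs by 0.4 kcal/mol, which counts as about the same.

By charge is meant the IAO charge. The labelled atoms are C9, N1 and N8 of the three-atom chain and C5 and C6 of the alkene, where C9-C6 and N8-C5 form, C6-C5 drops to a single bond and C9-N1 drops to a double bond. At the transition state the labelled atoms bear 0.21 e less charge, signs aside, than at the reactant end of the path. Of every 100 steps computed alike whose labelled atoms bear over 0.10 e less charge, signs aside, at the transition state, acetonitrile in the conductor-like model lowers the barrier in 31, leaves it about the same in 38 and raises it in 31: this step is one of the 31 with the higher barrier; in SMD acetonitrile leaves this step's barrier about the same.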